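How high is the barrier of this step: `CC(C)(C)[N+:4](=[CH2:3])[O-:6].FC(F)(F)C(F)(F)[CH:1]=[CH2:9]>>CC(C)(C)[N:4]1[CH2:3][CH2:9][C@H:1](C(F)(F)C(F)(F)F)[O:6]1`?

Start with the drawing. C3 is a methylene end, double-bonded to N4, and N4 carries the tert-butyl group and O6, which has the negative formal charge. In the alkene, C9 is the bare methylene end and C1 holds the pentafluoroethyl group. Two bonds form, C3-C9 and O6-C1, while C3-N4 and C9-C1 each drop to a single bond. The product is a five-membered ring of N4, C3, C9, C1 and O6.

The step drawn here, read from left to right, is a 1,3-dipolar cycloaddition of a nitrone to an alkene.

The forecaster expected the pentafluoroethyl group to lower the alkene orbital energies by induction. It reasoned that this would speed the addition moderately. The forecaster expected a barrier a bit below that of an unactivated alkene. It reasoned that trading two pi bonds for two sigma bonds would release energy. The forecaster thought the fluorinated substituent would weaken the alkene pi bond slightly. The groups on the ring should cost a touch of energy.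

Unless something else is named, barriers are counted from the separated molecules and given in electronic energy, in the gas phase, at ωB97M-V/def2-TZVP//B3LYP-D3(BJ)/def2-SVP. The calculation gives a 10.5 kcal/mol barrier at ωB97M-V/def2-TZVP//B3LYP-D3(BJ)/def2-SVP in the gas phase, in electronic energy, above the separated molecules. The blind forecast of 14.0 kcal/mol for the barrier in electronic energy above the separated molecules at ωB97M-V/def2-TZVP//B3LYP-D3(BJ)/def2-SVP in the gas phase came out 3.5 kcal/mol too high.

That same saddle point takes other values as the kind of energy changes. Zero-point energy brings a 12.1 kcal/mol barrier at ωB97M-V/def2-TZVP//B3LYP-D3(BJ)/def2-SVP in the gas phase, in electronic energy with zero-point energy, above the separated molecules. Enthalpy comes next, with an 11.5 kcal/mol barrier at ωB97M-V/def2-TZVP//B3LYP-D3(BJ)/def2-SVP in the gas phase, in enthalpy, above the separated molecules.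

The free energy of activation is the gap in Gibbs free energy between the transition state and its starting point, at a given temperature and standard state. Free energy brings a 25.4 kcal/mol barrier at ωB97M-V/def2-TZVP//B3LYP-D3(BJ)/def2-SVP in the gas phase, in free energy (harmonic, 1 atm), above the separated molecules. The treatment of the low modes gives a 26.3 kcal/mol barrier at ωB97M-V/def2-TZVP//B3LYP-D3(BJ)/def2-SVP in the gas phase, in free energy (low modes after Grimme, 1 atm), above the separated molecules. A change of standard state on the harmonic value gives a 23.5 kcal/mol barrier at ωB97M-V/def2-TZVP//B3LYP-D3(BJ)/def2-SVP in the gas phase, in free energy (harmonic, 1 M), above the separated molecules. Both changes in place give a 24.4 kcal/mol barrier at ωB97M-V/def2-TZVP//B3LYP-D3(BJ)/def2-SVP in the gas phase, in free energy (low modes after Grimme, 1 M), above the separated molecules.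

So far every count began at the separated molecules. The two partners also form a complex at the reactant end of the path, and that minimum is a starting point of its own. Counted from the complex of the two partners the barrier in electronic energy at B3LYP-D3(BJ)/def2-SVP in the gas phase is 7.5 kcal/mol higher than counted from the separated molecules. One caution: in a basis of this size each partner borrows the other's basis functions once the two are close, which lowers the complex and the transition state by a few kcal/mol against the separated molecules (basis-set superposition). Counted from that complex, the climb is a 15.3 kcal/mol barrier at ωB97M-V/def2-TZVP//B3LYP-D3(BJ)/def2-SVP in the gas phase, in electronic energy, above the complex of the two partners. The free-energy count from the same complex comes to a 17.8 kcal/mol barrier at ωB97M-V/def2-TZVP//B3LYP-D3(BJ)/def2-SVP in the gas phase, in free energy (low modes after Grimme, 1 M), above the complex of the two partners.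

Now to where the step leads, the closed ring. The step has a reaction energy of -24.0 kcal/mol at B3LYP-D3(BJ)/def2-SVP in the gas phase, in electronic energy, between the minima at the two ends of the path. The path shows a reaction energy of -29.0 kcal/mol at ωB97M-V/def2-TZVP//B3LYP-D3(BJ)/def2-SVP in the gas phase, in electronic energy, between the minima at the two ends of the path. The ring closure has a reaction energy of -35.8 kcal/mol at ωB97M-V/def2-TZVP//B3LYP-D3(BJ)/def2-SVP in the gas phase, in electronic energy, between the separate, relaxed molecules of the two sides. The blind forecast of -31.0 kcal/mol for the reaction energy in electronic energy between the separate, relaxed molecules of the two sides at ωB97M-V/def2-TZVP//B3LYP-D3(BJ)/def2-SVP in the gas phase came out 4.8 kcal/mol too high.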